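`C=C[C:5]#[N+:1][O-:6].C/[CH:7]=[N:8]/c1ccc(Cl)cc1>>C=C[C:5]1=[N:1][O:6][C@H:7](C)[N:8]1c1ccc(Cl)cc1`

`Cl[C:5]#[N+:1][O-:6].C/[CH:7]=[N:8]/c1ccc(Cl)cc1>>C[C@H:7]1[O:6][N:1]=[C:5](Cl)[N:8]1c1ccc(Cl)cc1`

The two reactions shown share their class: either one, taken from left to right as drawn, is a 1,3-dipolar cycloaddition of a nitrile oxide to an imine.

Single change between the two: the group on C5, a vinyl group in the vinyl member, a chlorine atom in the chloro member. Left-hand side, in both members: the nitrile oxide, with C5 triple-bonded to N1, N1 singly bonded to O6, a formal plus on N1 and a formal minus on O6. Beside it stands the imine, one and the same molecule in both members, with C7 double-bonded to N8, a methyl group on C7 and a para-chlorophenyl ring on N8. Right-hand side, in both members: one neutral five-membered ring, running C5, N1, O6, C7, N8 and back to C5. Two bonds form, the same two in each member: C5-N8 and O6-C7. Nothing breaks outright. C5-N1 drops to a double bond, N8-C7 drops to a single bond, and the formal charges are gone. Now the group itself. On the left-hand side it is bonded directly to C5, the vinyl group through its inner carbon, the chlorine atom through itself. C5 is an atom whose bonds change: it has two neighbours on the left and three on the right. On the right-hand side the group is still on C5, now outside the ring, on the ring carbon between N1 and N8. From there O6 and C7 are each two bonds away.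

The same structures, those optimised at B3LYP-D3(BJ)/def2-SVP, are used at both levels; a reaction energy is, for both members, the difference between the separate, relaxed molecules of the two sides, left-hand side subtracted from right-hand side; what is compared throughout is the electronic reaction energy in the gas phase; a difference of 1.0 kcal/mol or less is too close to call; above that, the lower reaction energy is the more negative or less positive one.

The vinyl member has a reaction energy of -29.8 kcal/mol at B3LYP/def2-SVP, the chloro member one of -40.0 kcal/mol: a difference of 10.2 kcal/mol, and the chloro member lies lower.

The reaction energies at B3LYP-D3(BJ)/def2-SVP are -38.8 kcal/mol (the vinyl member) and -47.8 kcal/mol (the chloro member): a difference of 9.0 kcal/mol, and the chloro member lies lower.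

Subtracting the vinyl member's reaction energy from the chloro member's gives the energy of a formal exchange: the chloro member's reaction forwards, the vinyl member's backwards.

From B3LYP/def2-SVP to B3LYP-D3(BJ)/def2-SVP, -9.0 kcal/mol is the shift of the vinyl member's reaction energy and -7.8 kcal/mol that of the chloro member's; the difference was -10.2 kcal/mol and becomes -9.0 kcal/mol: a change of 1.2 kcal/mol.

For this class the count runs over 79 pairs, which draw on 66 reactions: the median sizes are 7.4 kcal/mol for the shift of a reaction energy and 1.4 kcal/mol for the change of a difference; in eight pairs out of ten the change stays at 2.0 kcal/mol or less; for the 57 pairs that can be ranked at B3LYP/def2-SVP, the ranking at B3LYP-D3(BJ)/def2-SVP is the same in 53, reversed in none and too close to call in 4; this pair is part of that count.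

In the case of one more pair from this class, the difference at B3LYP/def2-SVP serves as the estimate at B3LYP-D3(BJ)/def2-SVP, to within 2.0 kcal/mol eight times out of ten; in 53 of the 57 ranked pairs the lower member stays the same; one reaction energy alone shifts by 7.4 kcal/mol in the median, at least double the 1.4 kcal/mol of a difference; the 2.0 kcal/mol reflects how the differences scatter, not how accurate either level is.

Held against that rule, this pair's difference changes by 1.2 kcal/mol, within the rule's 2.0 kcal/mol; the ranking is the same both times: the chloro member lies lower at B3LYP/def2-SVP and at B3LYP-D3(BJ)/def2-SVP.

How often such an estimate holds was counted on some computed cases of the class; for further cases it may hold less often.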